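Student: If a paper quotes a barrier for this rearrangement, how far does that number depend on the level at which it was obtained?

Tutor: Let us begin with the bonds. The step is `C=[C:1](C)/[N+:3]([O-:9])=[N:7]/C>>C=[C:1](C)[N:7](C)[N:3]=[O:9]`. In the reactant `C=[C:1](C)/[N+:3]([O-:9])=[N:7]/C` the propenyl carbon C1 is attached to N3, the nitrogen that carries a formal positive charge and the negatively charged oxygen O9. N3 is doubly bonded to N7, and N7 holds a methyl group. In the product `C=[C:1](C)[N:7](C)[N:3]=[O:9]` the same carbon is attached to N7. A new bond N7-C1 forms, and the bond C1-N3 breaks. The propenyl group moves from one nitrogen to its neighbour, and both formal charges are gone in the product as drawn. N3-O9, drawn single on the left, rises to a double bond on the right, and N3-N7 drops from a double to a single bond.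

The saddle point and the minima on both sides of it were optimised at B3LYP-D3(BJ)/def2-SVP. Every other level is a single point on those structures. What does the dispersion term do to the barrier of this step? What does going to each of the other two levels do to it? And how high is the barrier itself at each of them?

Before any energy, the convention: energies are given in electronic energy at B3LYP-D3(BJ)/def2-SVP in the gas phase, unless something else is named, and a barrier is counted from the minimum at the reactant end of the path.

We take the dispersion term to start with, and here at B3LYP-D3(BJ)/def2-SVP, in electronic energy, the D3(BJ) dispersion term moves the barrier, counted from the minimum at the reactant end of the path, by 0.0 kcal/mol, which counts as about the same.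

Next comes a change of both functional and basis set, where in electronic energy in the gas phase, the change from B3LYP-D3(BJ)/def2-SVP to M06-2X/def2-TZVP//B3LYP-D3(BJ)/def2-SVP moves the barrier, counted from the minimum at the reactant end of the path, by 0.5 kcal/mol, which counts as about the same.

For the remaining level, in electronic energy in the gas phase, the change from B3LYP-D3(BJ)/def2-SVP to ωB97M-V/def2-TZVP//B3LYP-D3(BJ)/def2-SVP moves the barrier, counted from the minimum at the reactant end of the path, by 0.8 kcal/mol, which counts as about the same.

Now the heights themselves, in the same order of levels. For the migration of C1 from N3 to N7, the barrier in electronic energy above the minimum at the reactant end of the path in the gas phase, always with the saddle point and the minima on both sides as optimised at B3LYP-D3(BJ)/def2-SVP, comes to 54.4 kcal/mol at B3LYP-D3(BJ)/def2-SVP, 54.4 kcal/mol at B3LYP/def2-SVP, 53.9 kcal/mol at M06-2X/def2-TZVP and 53.5 kcal/mol at ωB97M-V/def2-TZVP.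

The reaction energies are a separate matter, again counted level by level. At the geometry's own level the calculation finds a -8.3 kcal/mol reaction energy in electronic energy between the minima at the two ends of the path at B3LYP-D3(BJ)/def2-SVP in the gas phase. Leaving the dispersion term out yields a -7.6 kcal/mol reaction energy in electronic energy between the minima at the two ends of the path at B3LYP/def2-SVP//B3LYP-D3(BJ)/def2-SVP in the gas phase. The third level in our order has a -8.5 kcal/mol reaction energy in electronic energy between the minima at the two ends of the path at M06-2X/def2-TZVP//B3LYP-D3(BJ)/def2-SVP in the gas phase. The fourth returns a -8.5 kcal/mol reaction energy in electronic energy between the minima at the two ends of the path at ωB97M-V/def2-TZVP//B3LYP-D3(BJ)/def2-SVP in the gas phase.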